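How high is the barrier of this step, and which of the many quoted numbers counts as the barrier?

Let us begin with the drawing. `CC=[C:5]=[O:6].CO[CH:4]=[C:1]=O>>C/C=[C:5]1\[O:6][C:1](=O)[C@H:4]1OC` A methoxy group sits directly on C4, and C4 is joined by a double bond to C1. A methyl group sits on the carbon next to C5, and C5 is joined by a double bond to O6. The product is drawn with a four-membered ring that carries a methoxy group and an exocyclic ethylidene group. The bonds C4-C5 and C1-O6 form, while C4-C1 and C5-O6 each drop to a single bond.

The step drawn here, read from left to right, is a [2+2] cycloaddition of two ketenes to a 4-alkylidene beta-lactone (the diketene type).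

The forecaster reasoned that the methoxy group would make C4 a better donor toward C5. The forecaster reasoned that the methyl group would slightly dampen the electrophilicity of C5. The forecaster expected a barrier somewhat below that of the parent ketene dimerization, and it reasoned that the ring closure would still cost the loss of cumulene conjugation in both partners. The forecaster reasoned that two cumulated pi bonds would be traded for two sigma bonds and a ring. It expected a downhill reaction, on the mistaken ground that substituted ketenes should be more stable than the parent; in fact a methoxy group makes a ketene less stable, and more stable ketenes would make the reaction less downhill.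

Now we need a convention. The level is ωB97M-V/def2-TZVP//B3LYP-D3(BJ)/def2-SVP in the gas phase and the energies are given in electronic energy, unless something else is named; a barrier is counted from the separated molecules. For this saddle point, the calculation gives a barrier in electronic energy above the separated molecules at ωB97M-V/def2-TZVP//B3LYP-D3(BJ)/def2-SVP in the gas phase that comes to 14.7 kcal/mol. The blind forecast of 23.0 kcal/mol for the barrier in electronic energy above the separated molecules at ωB97M-V/def2-TZVP//B3LYP-D3(BJ)/def2-SVP in the gas phase was 8.3 kcal/mol too high.

Now change the kind of energy. Zero-point vibrations enter with a barrier in electronic energy with zero-point energy above the separated molecules at ωB97M-V/def2-TZVP//B3LYP-D3(BJ)/def2-SVP in the gas phase that comes to 16.0 kcal/mol. Enthalpy is the next kind, with a barrier in enthalpy above the separated molecules at ωB97M-V/def2-TZVP//B3LYP-D3(BJ)/def2-SVP in the gas phase that comes to 15.5 kcal/mol. Free energy comes after it, and here we have a barrier in free energy (harmonic, 1 atm) above the separated molecules at ωB97M-V/def2-TZVP//B3LYP-D3(BJ)/def2-SVP in the gas phase that comes to 28.3 kcal/mol.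

The treatment of low modes after Grimme gives each vibration an entropy between that of a harmonic oscillator and that of a free rotor, closer to the rotor the softer the vibration, while zero-point energy and enthalpy stay harmonic. That treatment brings a barrier in free energy (low modes after Grimme, 1 atm) above the separated molecules at ωB97M-V/def2-TZVP//B3LYP-D3(BJ)/def2-SVP in the gas phase that comes to 28.6 kcal/mol.

The standard state is the remaining choice. The harmonic route then arrives at a barrier in free energy (harmonic, 1 M) above the separated molecules at ωB97M-V/def2-TZVP//B3LYP-D3(BJ)/def2-SVP in the gas phase that comes to 26.4 kcal/mol. The low-mode route arrives at a barrier in free energy (low modes after Grimme, 1 M) above the separated molecules at ωB97M-V/def2-TZVP//B3LYP-D3(BJ)/def2-SVP in the gas phase that comes to 26.7 kcal/mol.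

Next, keep the geometries and change the method. On the geometries optimised at B3LYP-D3(BJ)/def2-SVP, the saddle point's and those of the minima on both sides, the barrier in electronic energy above the separated molecules in the gas phase comes to 12.1 kcal/mol at B3LYP-D3(BJ)/def2-SVP, 15.4 kcal/mol at M06-2X/def2-TZVP, 11.4 kcal/mol at PBE0-D3(BJ)/def2-TZVP, 14.9 kcal/mol at ωB97X-D/def2-SVP and 14.7 kcal/mol at ωB97M-V/def2-TZVP. Each method can also be compared directly with the one behind the geometries. In one comparison, set against B3LYP-D3(BJ)/def2-SVP, M06-2X/def2-TZVP//B3LYP-D3(BJ)/def2-SVP raises the barrier, counted from the separated molecules, by 3.2 kcal/mol, both in electronic energy in the gas phase. In another, set against B3LYP-D3(BJ)/def2-SVP, ωB97X-D/def2-SVP//B3LYP-D3(BJ)/def2-SVP raises the barrier, counted from the separated molecules, by 2.8 kcal/mol, both in electronic energy in the gas phase. In a third, set against B3LYP-D3(BJ)/def2-SVP, PBE0-D3(BJ)/def2-TZVP//B3LYP-D3(BJ)/def2-SVP moves the barrier, counted from the separated molecules, by 0.7 kcal/mol, which counts as about the same, both in electronic energy in the gas phase.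

The surrounding medium comes last, with two continuum models for each of two solvents. For the first solvent, going from the gas phase to a conductor-like polarizable continuum model of acetonitrile at B3LYP-D3(BJ)/def2-SVP, in electronic energy, lowers the barrier, counted from the separated molecules, by 1.4 kcal/mol. The second model gives this account: going from the gas phase to the SMD (solvation model based on density) continuum model of acetonitrile at B3LYP-D3(BJ)/def2-SVP, in electronic energy, lowers the barrier, counted from the separated molecules, by 2.3 kcal/mol. For the other solvent, going from the gas phase to a conductor-like polarizable continuum model of toluene at B3LYP-D3(BJ)/def2-SVP, in electronic energy, moves the barrier, counted from the separated molecules, by 0.7 kcal/mol, which counts as about the same. Its second model adds this: going from the gas phase to the SMD (solvation model based on density) continuum model of toluene at B3LYP-D3(BJ)/def2-SVP, in electronic energy, lowers the barrier, counted from the separated molecules, by 1.1 kcal/mol.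

Where does the step lead? The path ends with a reaction energy of -37.6 kcal/mol in electronic energy between the minima at the two ends of the path at ωB97M-V/def2-TZVP//B3LYP-D3(BJ)/def2-SVP in the gas phase. The geometry's own method has a reaction energy of -35.2 kcal/mol in electronic energy between the minima at the two ends of the path at B3LYP-D3(BJ)/def2-SVP in the gas phase. The separated partners show a reaction energy of -39.8 kcal/mol in electronic energy between the separate, relaxed molecules of the two sides at ωB97M-V/def2-TZVP//B3LYP-D3(BJ)/def2-SVP in the gas phase. The blind forecast of -17.0 kcal/mol for the reaction energy in electronic energy between the separate, relaxed molecules of the two sides at ωB97M-V/def2-TZVP//B3LYP-D3(BJ)/def2-SVP in the gas phase was 22.8 kcal/mol too high.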